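`COC(=O)CC(C)(C)[C:5]#[CH:3].C[S:6][OH:8]`

Start with what you can read straight off the drawing. One partner ends in a carbon-carbon triple bond. C3 is the terminal carbon and carries its own hydrogen. C5, the inner carbon, is attached to a carbon bearing two methyl groups, and from there a methylene group leads to a methyl ester. In the other partner, S6 carries a methyl group and O8, and O8 carries H8. Here is the whole reaction, with the reacting atoms labelled: `COC(=O)CC(C)(C)[C:5]#[CH:3].C[S:6][OH:8]>>COC(=O)CC(C)(C)/[CH:5]=[CH:3]/[S@@:6](C)=[O:8]`.

As drawn, from left to right, this step is a syn addition of a sulfenic acid to an alkyne over five centres, giving the vinyl sulfoxide.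

What has to change? Two bonds form, C3-S6 and C5-H8, and one breaks, O8-H8. C5-C3 is drawn triple on the left and double on the right, and S6-O8 goes from single to double.

The saddle point and the minima on both sides were optimised at B3LYP-D3(BJ)/def2-SVP. Every other level you will meet here is a single point on those structures, and there are five of them. So you have two questions to keep in mind. How high is the barrier at each level? And how far apart are the numbers for this one saddle point? Energies are given in electronic energy at B3LYP-D3(BJ)/def2-SVP in the gas phase and a barrier is counted from the separated molecules, unless something else is named.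

Take the shifts one at a time, starting from the level of the optimisation. What does the first single point do? In electronic energy in the gas phase, the change from B3LYP-D3(BJ)/def2-SVP to B3LYP-D3(BJ)/6-31G(d)//B3LYP-D3(BJ)/def2-SVP moves the barrier, counted from the separated molecules, by 0.8 kcal/mol: the two values count as about the same. And the second? In electronic energy in the gas phase, the change from B3LYP-D3(BJ)/def2-SVP to M06-2X/6-311+G(d,p)//B3LYP-D3(BJ)/def2-SVP raises the barrier, counted from the separated molecules, by 9.5 kcal/mol. Now you come to the third single point, on the same structures. In electronic energy in the gas phase, the change from B3LYP-D3(BJ)/def2-SVP to M06-2X/6-31G(d)//B3LYP-D3(BJ)/def2-SVP raises the barrier, counted from the separated molecules, by 6.2 kcal/mol. The fourth is next. In electronic energy in the gas phase, the change from B3LYP-D3(BJ)/def2-SVP to ωB97M-V/def2-TZVP//B3LYP-D3(BJ)/def2-SVP raises the barrier, counted from the separated molecules, by 6.9 kcal/mol. That leaves the fifth. In electronic energy in the gas phase, the change from B3LYP-D3(BJ)/def2-SVP to ωB97X-D/def2-TZVP//B3LYP-D3(BJ)/def2-SVP raises the barrier, counted from the separated molecules, by 6.8 kcal/mol.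

So how high is the barrier itself at each level? Keep the same order as you read through the computed values: one set of structures, the saddle point and the minima on both sides as optimised at B3LYP-D3(BJ)/def2-SVP, gives a barrier in electronic energy above the separated molecules in the gas phase of 6.7 kcal/mol at B3LYP-D3(BJ)/def2-SVP, 7.5 kcal/mol at B3LYP-D3(BJ)/6-31G(d), 16.2 kcal/mol at M06-2X/6-311+G(d,p), 12.9 kcal/mol at M06-2X/6-31G(d), 13.6 kcal/mol at ωB97M-V/def2-TZVP and 13.5 kcal/mol at ωB97X-D/def2-TZVP.

Now turn to the far end of the path. How does the product compare with the two separate reactants? For the level of the optimisation, the calculation has a -28.5 kcal/mol reaction energy at B3LYP-D3(BJ)/def2-SVP in the gas phase, in electronic energy, between the separate, relaxed molecules of the two sides. The first single point gives a -32.9 kcal/mol reaction energy at B3LYP-D3(BJ)/6-31G(d)//B3LYP-D3(BJ)/def2-SVP in the gas phase, in electronic energy, between the separate, relaxed molecules of the two sides. From the second you get a -20.6 kcal/mol reaction energy at M06-2X/6-311+G(d,p)//B3LYP-D3(BJ)/def2-SVP in the gas phase, in electronic energy, between the separate, relaxed molecules of the two sides. The third comes to a -27.3 kcal/mol reaction energy at M06-2X/6-31G(d)//B3LYP-D3(BJ)/def2-SVP in the gas phase, in electronic energy, between the separate, relaxed molecules of the two sides. With the fourth you have a -31.2 kcal/mol reaction energy at ωB97M-V/def2-TZVP//B3LYP-D3(BJ)/def2-SVP in the gas phase, in electronic energy, between the separate, relaxed molecules of the two sides. The fifth closes the series with a -32.7 kcal/mol reaction energy at ωB97X-D/def2-TZVP//B3LYP-D3(BJ)/def2-SVP in the gas phase, in electronic energy, between the separate, relaxed molecules of the two sides.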